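In `COC(=O)C[N-:9]/[N+:8](C)=[N:6]/C.CC(=O)[C:4]#[CH:5]>>COC(=O)C[N:9]1[N:8](C)[N:6](C)[CH:5]=[C:4]1C(C)=O` the bonds to be made are N6-C5 and N9-C4, and the drawing shows none broken outright. Two multiple bonds change as well: N6-N8 drops to a single bond and C5-C4 drops to a double bond. N8-N9 is drawn as a single bond on both sides of the arrow.

Start with the chain of three nitrogens. N9 is one end of it, with a formal minus charge and the methylene of the ester side chain; N8 in the middle carries a methyl group and the formal plus charge; N6 at the other end carries a methyl group and is double-bonded to N8. The other partner is a terminal alkyne: C5 bears the hydrogen, and C4 bears the acetyl group.

Which end meets which? The two ends of the chain differ, and so do the two ends of the alkyne. The product as drawn answers this: N9, with its ester side chain, is bonded to C4, the carbon with the acetyl group, and N6, with its methyl group, is bonded to C5, which keeps its hydrogen. Closing both bonds joins the ends of the chain across the alkyne, so the product holds a ring of five atoms: N9, N8, N6, C5 and C4. In that ring C4 and C5 are joined by a double bond, the three nitrogens are linked by single bonds, and each nitrogen carries one substituent outside the ring: the ester side chain on N9 and methyl groups on N8 and N6. Every atom of the product is drawn neutral.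

Energies are electronic, at B3LYP-D3(BJ)/def2-SVP; the barrier is counted from the complex of the two partners; each number in a solvent rests on single points at the gas-phase geometries and is set against the gas phase; 0.5 kcal/mol or less counts as about the same. The calculation gives this step a barrier of 12.4 kcal/mol in the gas phase. At the saddle point the reacting atoms N9, N8, N6, C5 and C4 form a ring of five atoms. In the conductor-like model acetonitrile lowers the barrier by 0.3 kcal/mol and toluene lowers it by 0.1 kcal/mol: both count as about the same as in the gas phase. In SMD acetonitrile lowers the barrier by 0.4 kcal/mol and toluene lowers it by 0.5 kcal/mol: both count as about the same as in the gas phase. Which of the two continuum models is used, the conductor-like one or SMD, moves the barrier by no more than 0.5 kcal/mol for either solvent. By charge is meant the IAO charge. The labelled atoms are N9, N8 and N6 of the nitrogen chain and C4 and C5 of the alkyne as drawn, and at them N6-C5 and N9-C4 form, N6-N8 drops to a single bond, C5-C4 drops to a double bond, and N8-N9 is drawn single on both sides. The labelled atoms bear 0.21 e less charge, whatever its sign, at the transition state than at the reactant end of the path. Of every 100 steps computed alike whose labelled atoms bear over 0.10 e less charge, signs aside, at the transition state, acetonitrile in the conductor-like model lowers the barrier in 31, leaves it about the same in 35 and raises it in 34: this step is one of the 35 with about the same barrier; in SMD acetonitrile leaves this step's barrier about the same.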